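`[H]/N=[CH:7]\[C@H:2](C)[C@H:1](N)[NH:8]N`

The bonds to be made and broken, N8-C7 on the one hand and C2-C7 and C1-N8 on the other, belong to the step `[H]/N=[CH:7]\[C@H:2](C)[C@H:1](N)[NH:8]N>>C/[CH:2]=[CH:1]\N.[H]/N=[CH:7]\[NH:8]N`. The steps classed with this one are steps that start from one molecule, taken from two public data sets and computed anew; they share one pattern of bonds with it: a carbon-nitrogen bond forms, a carbon-carbon bond breaks, a carbon-nitrogen bond breaks and a carbon-carbon single bond becomes a double bond. In the steps of one class the same bonds change and the same ones share an atom; the members have at most 10 non-hydrogen atoms. The reactant `[H]/N=[CH:7]\[C@H:2](C)[C@H:1](N)[NH:8]N` is an open chain in which the reacting atoms run C7, C2, C1, N8. C7 is the carbon of an imine: it carries one hydrogen and a double bond to a nitrogen that bears a hydrogen. C2 is a stereocentre with a methyl group and a hydrogen. C1, also a stereocentre, carries a hydrogen and an amino group. N8 bears a hydrogen and a terminal amino group, which makes a nitrogen-nitrogen bond at this end of the chain. One molecule gives two. At the saddle point the reacting atoms form a ring of four atoms: C1, C2, C7 and N8. New in `C/[CH:2]=[CH:1]\N` is the double bond between C1 and C2, with the amino group on C1 and the methyl group on C2 on the same side of it as drawn. New in `[H]/N=[CH:7]\[NH:8]N` is the N8-C7 bond: C7 now bears N8 in place of C2. Counted from the minimum at the reactant end of the path: electronic energies, gas phase, geometries from B3LYP-D3(BJ)/def2-SVP throughout. Between B3LYP-D3(BJ)/def2-SVP and ωB97M-V/def2-TZVP this step's barrier moves by +4.0 kcal/mol: from 58.8 kcal/mol to 62.8 kcal/mol. The class's own record, 419 steps computed alike: a median move of +3.8 kcal/mol, eight of ten from +0.7 kcal/mol to +7.7 kcal/mol: this step lies inside that span. The class's median move, +3.8 kcal/mol, is smaller than the allowance, so it is the allowance that counts; for a next step computed alike expect the barrier at ωB97M-V/def2-TZVP within 3.9 kcal/mol of its barrier at B3LYP-D3(BJ)/def2-SVP plus the class's median: in the class itself that held for eight of ten or more of the steps. With nothing added this step's barriers at B3LYP-D3(BJ)/def2-SVP and at ωB97M-V/def2-TZVP lie 4.0 kcal/mol apart; with the median added the sum reads 62.6 kcal/mol and misses by 0.2 kcal/mol: within the allowance. This step is itself among the 419 steps counted.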